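`C[n:8]1[n:7][n:3][c:2](-c2ccccc2-c2ccccc2)[n:4]1`

Look at the left side of the arrow: a five-membered ring of four nitrogens and one carbon. A methyl group sits on N8. C2 carries a phenyl ring, and that ring bears a second phenyl ring on the carbon next to the point of attachment. What sits on N7 and N3? No group at all. N4 stands between C2 and N8.

Now you can read the whole step: `C[n:8]1[n:7][n:3][c:2](-c2ccccc2-c2ccccc2)[n:4]1>>C[N-:8][N+:4]#[C:2]c1ccccc1-c1ccccc1.[N:7]#[N:3]`. Two ring bonds must break, C2-N3 and N8-N7, and N7 and N3 depart as a molecule of dinitrogen. On the other product, the drawing has a triple bond between C2 and N4, a positive charge on N4 and a negative charge on N8.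

The step drawn here, read from left to right, is a loss of dinitrogen from a 2,5-disubstituted tetrazole to a nitrile imine.

The saddle point and the minima on both sides were optimised at B3LYP-D3(BJ)/def2-SVP, and each further level is a single point on those geometries. So you have two questions. How high is the barrier? And how far does its number differ from level to level?

The level is B3LYP-D3(BJ)/def2-SVP in the gas phase and the energies are given in electronic energy, unless something else is named; a barrier is counted from the reactant at its lowest located minimum. Your starting figure is a barrier of 41.6 kcal/mol in electronic energy above the reactant at its lowest located minimum at B3LYP-D3(BJ)/def2-SVP in the gas phase. The first single point brings a barrier of 42.1 kcal/mol in electronic energy above the reactant at its lowest located minimum at B3LYP/def2-SVP//B3LYP-D3(BJ)/def2-SVP in the gas phase. Next in line stands a barrier of 49.9 kcal/mol in electronic energy above the reactant at its lowest located minimum at ωB97M-V/def2-TZVP//B3LYP-D3(BJ)/def2-SVP in the gas phase. The remaining single point brings a barrier of 50.1 kcal/mol in electronic energy above the reactant at its lowest located minimum at ωB97X-D/def2-TZVP//B3LYP-D3(BJ)/def2-SVP in the gas phase.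

What about the two ends of the arrow? Here you start from a reaction energy of 23.1 kcal/mol in electronic energy between the separate, relaxed molecules of the two sides at B3LYP-D3(BJ)/def2-SVP in the gas phase. The first single point brings a reaction energy of 21.0 kcal/mol in electronic energy between the separate, relaxed molecules of the two sides at B3LYP/def2-SVP//B3LYP-D3(BJ)/def2-SVP in the gas phase. Then comes a reaction energy of 24.5 kcal/mol in electronic energy between the separate, relaxed molecules of the two sides at ωB97M-V/def2-TZVP//B3LYP-D3(BJ)/def2-SVP in the gas phase. The series closes with a reaction energy of 24.0 kcal/mol in electronic energy between the separate, relaxed molecules of the two sides at ωB97X-D/def2-TZVP//B3LYP-D3(BJ)/def2-SVP in the gas phase.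

Now go back to the barrier and set each level against the one that found the geometry, in the same order as before. For the first pair, in electronic energy in the gas phase, the change from B3LYP-D3(BJ)/def2-SVP to B3LYP/def2-SVP//B3LYP-D3(BJ)/def2-SVP moves the barrier, counted from the reactant at its lowest located minimum, by 0.5 kcal/mol, which counts as about the same. Turning to the next pair, in electronic energy in the gas phase, the change from B3LYP-D3(BJ)/def2-SVP to ωB97M-V/def2-TZVP//B3LYP-D3(BJ)/def2-SVP raises the barrier, counted from the reactant at its lowest located minimum, by 8.4 kcal/mol. And for the final pair, in electronic energy in the gas phase, the change from B3LYP-D3(BJ)/def2-SVP to ωB97X-D/def2-TZVP//B3LYP-D3(BJ)/def2-SVP raises the barrier, counted from the reactant at its lowest located minimum, by 8.5 kcal/mol.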